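The bonds to be made and broken can be read from the atom labels of `CO[C:1]1=[CH:2][CH:4]=[CH:3]CC1.C[C:9]#[C:6]C#N>>CO[C@:1]12CC[C@H:3]([CH:4]=[CH:2]1)[C:9](C)=[C:6]2C#N`. As drawn, from left to right, this step is a Diels-Alder reaction with an alkyne as the dienophile. The left side holds two molecules. One is `CO[C:1]1=[CH:2][CH:4]=[CH:3]CC1`, a six-membered carbon ring with the double bonds C1-C2 and C4-C3, joined through the single bond C2-C4. The other is `C[C:9]#[C:6]C#N`, an open chain built around the triple bond C6-C9. The right side holds one molecule, `CO[C@@:1]12[CH:2]=[CH:4][C@@H:3](CC1)[C:9](C)=[C:6]2C#N`, a bicyclic compound with C1 and C3 as its bridgeheads. Two new bonds form, C1-C6 and C3-C9, and each joins an end of the diene unit to an end of the alkyne. No pair of atoms bonded on the left stands unbonded on the right. C1-C2 drops to a single bond, and C4-C3 drops to a single bond as well. C2-C4 rises to a double bond, and C6-C9 drops to a double bond. Among the four atoms that take up the new bonds, C1 bears the methoxy group, C3 a hydrogen atom, C6 the cyano group and C9 the methyl group. Three two-atom bridges link C1 and C3 in the product: C2-C4, C6-C9 and the two methylene carbons of the former ring. C1 and C3 each have four single bonds on the right, and they are the two stereocentres drawn there.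
Throughout this class two molecules become one; energies, geometries and harmonic frequencies alike come from B3LYP-D3(BJ)/def2-SVP, gas phase; each reaction energy is the difference between the separate, relaxed molecules of the two sides: what the product side has, less what the reactant side has; each species counts as an ideal gas at 1 atm, 298.15 K. A correction of +16.9 kcal/mol leads from this step's reaction energy of -43.3 kcal/mol in electronic energy to -26.4 kcal/mol in free energy. +14.2 kcal/mol is the entropy term by itself: two freely moving molecules have become one, which trades translation and rotation for vibration; the remaining +2.7 kcal/mol of the correction comes from zero-point energy and thermal enthalpy. Across all classes, over 22,021 computed steps in which two molecules become one (none larger than 28 non-hydrogen atoms), the median correction is +18.1 kcal/mol, four in five from +16.1 kcal/mol to +19.7 kcal/mol; where no class is known, add 18.1 kcal/mol to the electronic reaction energy and keep a margin of 2.0 kcal/mol. The margin is too narrow for some kinds of joining, though, whose correction is only about 15 kcal/mol. Counting this class alone, 121 steps give a median correction of +16.6 kcal/mol, four in five between +15.6 kcal/mol and +19.0 kcal/mol; this step lies inside that range. With the class known, add 16.6 kcal/mol to a further step's electronic reaction energy to get the one in free energy, with a margin of 2.4 kcal/mol (how far that range reaches from its median); the margins told here describe the correction's spread, not the reaction energy's accuracy. On this step, by the count of molecules alone, -43.3 kcal/mol plus 18.1 kcal/mol gives -25.2 kcal/mol, 1.2 kcal/mol from the computed -26.4 kcal/mol: inside the count's margin of 2.0 kcal/mol. The class's rule on this step: -43.3 kcal/mol plus 16.6 kcal/mol gives -26.7 kcal/mol, 0.3 kcal/mol from the computed -26.4 kcal/mol, inside the class's margin of 2.4 kcal/mol; the nearer estimate is the class's.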